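`COC(=O)C[C:2]1([C:3](C)=O)[CH:7]=[CH:1][CH:5]=[CH:4]1>>COC(=O)C[C:2]1=[CH:4][CH:5]=[CH:1][C@@H:7]1[C:3](C)=O`

`C[C:3](=O)[C:2]1(C(F)F)[CH:7]=[CH:1][CH:5]=[CH:4]1>>C[C:3](=O)[C@H:7]1[C:2](C(F)F)=[CH:4][CH:5]=[CH:1]1`

The two reactions shown share their class: either one, taken from left to right as drawn, is a [1,5]-sigmatropic shift of an acyl group around a cyclopentadiene ring.

The (methoxycarbonyl)methyl member and the difluoromethyl member both carry an acetyl group on a five-membered carbon ring. On each left-hand side, the acetyl carbon C3 is bonded to C2, the one ring carbon that bears no hydrogen, and the ring double bonds are C7-C1 and C5-C4. On each right-hand side, C7 bears a hydrogen and the acetyl group. The bond C3-C7 is new there, and C3-C2 is gone. C2-C4 and C1-C5 are double bonds on that side, while C7-C1 and C5-C4 are single bonds. The one group changed from one member to the other stands on C2 on both sides of each reaction: a (methoxycarbonyl)methyl group in the (methoxycarbonyl)methyl member, a difluoromethyl group in the difluoromethyl member. On the left-hand side it shares C2 with the acetyl group, so it sits on an atom whose bond to C3 breaks. On the right-hand side it sits on C2 of the double bond C2-C4, next to C7, which holds the acetyl group. In the (methoxycarbonyl)methyl group a methylene carbon stands on C2, with the ester beyond it; in the difluoromethyl group the carbon bearing both fluorines stands on C2.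

Reaction energies are ranked with their signs, the more negative being the lower, and not ranked at 1.0 kcal/mol or less apart; only the medium changes; the reaction energies stay electronic and at B3LYP-D3(BJ)/def2-SVP; the same structures, those optimised in the gas phase, are used in both media; a reaction energy is, for both members, the difference between the reactant and the product, each at its lowest located minimum, left-hand side subtracted from right-hand side.

The reaction energies in the gas phase are -1.3 kcal/mol (the (methoxycarbonyl)methyl member) and -2.5 kcal/mol (the difluoromethyl member); the difluoromethyl member's reaction energy is the lower of the two, by 1.2 kcal/mol.

In a conductor-like polarizable continuum model of toluene the (methoxycarbonyl)methyl member shows a reaction energy of -1.8 kcal/mol, the difluoromethyl member one of -2.8 kcal/mol; the two differ by 1.0 kcal/mol: too close to call.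

Run the difluoromethyl member's reaction forwards and the (methoxycarbonyl)methyl member's backwards, on paper: the energy of that exchange is the difluoromethyl member's reaction energy less the (methoxycarbonyl)methyl member's.

Putting the conductor-like model of toluene in place of the gas phase shifts the (methoxycarbonyl)methyl member's reaction energy by -0.5 kcal/mol and the difluoromethyl member's by -0.3 kcal/mol; the difference was -1.2 kcal/mol and becomes -1.0 kcal/mol: a change of 0.2 kcal/mol.

From 121 reactions of this class 126 pairs were formed and counted: the median shift of a reaction energy is 0.2 kcal/mol in size, the median change of a difference 0.1 kcal/mol; eight in ten differences change by 0.3 kcal/mol or less; a lower member is named in the gas phase in 60 pairs; in the conductor-like model of toluene that member stays lower in 56, gives way in none, and the call is too close in 4; this pair is part of that count.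

If the pair is a new one of this class, take the difference as it stands in the gas phase and use that value in the conductor-like model of toluene: eight pairs out of ten stay within 0.3 kcal/mol; the lower member stays the lower in 56 of 60 pairs that can be ranked; single reaction energies are shifted at least twice as much, 0.2 kcal/mol against 0.1 kcal/mol in the median; the counts compare one setting with the other and give no verdict on the continuum model.

The rule, applied to this pair, misses by 0.2 kcal/mol, within the 0.3 kcal/mol allowed; the ranking that can be given in the gas phase, with the difluoromethyl member lower, is too close to call in the conductor-like model of toluene.

How often such an estimate holds was counted on some computed cases of the class; for further cases it may hold less often.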